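`C[N+:2](C)([CH2:6][CH3:5])[CH-:1][c:7]1cccc(F)c1`

Three bonds have to change in this step: H5-C1 forms, H5-C5 breaks and C6-N2 breaks, in `C[N+:2](C)([CH2:6][CH3:5])[CH-:1][c:7]1cccc(F)c1>>[CH2:5]=[CH2:6].C[N:2](C)[CH2:1][c:7]1cccc(F)c1`. As drawn, from left to right, this step is an alpha',beta elimination of a free ammonium ylide over five centres, the ylide carbon taking the beta hydrogen, giving an alkene and a tertiary amine.

In the drawing, N2 carries the formal positive charge and holds two methyl groups, an ethyl group through C6, and the carbon C1. C1 carries the formal negative charge and one hydrogen, and it is joined through C7 to a benzene ring. That ring has six atoms, and its fluorine stands meta to C7. The starting material is `[CH3:5][CH2:6][N+:2](C)(C)[CH-:1][c:7]1cccc(F)c1`. One molecule on the left becomes two on the right. C5 and C6 leave as the alkene `[CH2:5]=[CH2:6]`, and N2 stays with C1 and the two methyl groups in the tertiary amine `C[N:2](C)[CH2:1][c:7]1cccc(F)c1`. C5-C6 rises to a double bond. H5 is the hydrogen that travels, from the methyl end of the ethyl group over to C1, and C1 ends up with two hydrogens. The methyl groups on N2 stand the same on both sides of the arrow.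

The drawing leaves open where the transition state lies, how high it stands, and whether the three bonds go in one sweep or in turn. Each of those takes a number from the calculation. Barriers are counted from the minimum at the reactant end of the path; unless something else is named they are given in electronic energy, in the gas phase, at B3LYP-D3(BJ)/def2-SVP. Also, by bond order is meant the Wiberg bond order in the IAO basis, by charge the IAO charge.

Watch H5 between C5 and C1, and C6 on N2: at 3% of the stretch of the path in which the bonds change the electronic energy at B3LYP-D3(BJ)/def2-SVP in the gas phase is 4.1 kcal/mol above the minimum at the reactant end of the path, with H5-C1 at 2.21 Å (bond order 0.04), H5-C5 at 1.11 Å (0.90), C6-N2 at 1.64 Å (0.81).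

Where on this stretch does the transition state lie? The transition state comes at 55% of the stretch of the path in which the bonds change. How far have the bonds come at that point? Judged by how far the bond changes have come at the transition state, 40% on average (under 40% early, over 60% late), the transition state is central; the per cent of the stretch says where it lies on the way, which is another measure. How high is the saddle point? The climb comes out as a barrier in electronic energy above the minimum at the reactant end of the path at B3LYP-D3(BJ)/def2-SVP in the gas phase that comes to 9.6 kcal/mol. Beside it stands a barrier in electronic energy above the minimum at the reactant end of the path at ωB97M-V/def2-TZVP//B3LYP-D3(BJ)/def2-SVP in the gas phase that comes to 19.6 kcal/mol.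

The path has a single stage. Do the bonds change together or one after the other? Along the path H5-C5 and H5-C1 change together, and along the path C6-N2 changes before H5-C1. Which of them has moved on the most at the transition state? At the transition state, H5-C1 is less advanced than C6-N2, and at the transition state, H5-C5 is less advanced than C6-N2. At which point of the stretch does each of the three bonds reach the middle of its change? C6-N2 is half changed at 37% of the stretch of the path in which the bonds change; H5-C5 is half changed at 62% of that stretch; H5-C1 is half changed at 63% of that stretch.

Now turn to H5 and C1, and to C6 and N2: at 98% of the stretch of the path in which the bonds change the electronic energy at B3LYP-D3(BJ)/def2-SVP in the gas phase is 15.4 kcal/mol below the minimum at the reactant end of the path, with H5-C1 at 1.11 Å (bond order 0.88), H5-C5 at 2.13 Å (0.04), C6-N2 at 2.47 Å (0.07).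

At 98% of that stretch the path is not yet at its end: the energy there lies 14.5 kcal/mol above the minimum at the product end of the path. The step comes out with a -29.9 kcal/mol reaction energy in electronic energy between the minima at the two ends of the path at B3LYP-D3(BJ)/def2-SVP in the gas phase.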